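`CC(C)[C:4]#[N+:7][O-:3].C[C:2]#[C:1]CO>>CC(C)[c:4]1[n:7][o:3][c:1](CO)[c:2]1C`

`CC(C)[C:4]#[N+:7][O-:3].C[C:2]#[C:1]Br>>CC(C)[c:4]1[n:7][o:3][c:1](Br)[c:2]1C`

One class holds both reactions shown: taken from left to right as drawn, either one is a 1,3-dipolar cycloaddition of a nitrile oxide to an alkyne.

In the hydroxymethyl member and the bromo member alike, the left-hand side holds the same nitrile oxide: an isopropyl group stands on C4, C4 is triply bonded to N7, and N7 is bonded to O3, with a positive formal charge on N7 and a negative one on O3. Its partner in each case is an alkyne with the triple bond C2-C1 and a methyl group on C2. The right-hand side of each reaction is a single molecule with a five-membered ring of C4, N7, O3, C1 and C2, and it carries no formal charges. Two bonds are new there, C4-C2 and O3-C1. No bond between labelled atoms is gone altogether; C4-N7 and C2-C1, triple on the left-hand side, are drawn as ring bonds on the right-hand side. The one group that is changed stands on C1. In the hydroxymethyl member it is joined to C1 through its methylene carbon, and the hydroxyl oxygen sits on that carbon. In the bromo member a bromine atom is bonded directly to C1. On both sides of each reaction, the group sits on C1, an atom whose bonds change.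

Neither the kind of energy nor the medium changes: each number is an electronic reaction energy in the gas phase; the structures of reactants and products were optimised once, at B3LYP-D3(BJ)/def2-SVP, and both levels use them; either member's reaction energy is a difference between the separate, relaxed molecules of the two sides: right-hand side less left-hand side; lower means more negative or less positive, and a lower member is named only where the two differ by more than 1.0 kcal/mol.

The hydroxymethyl member's reaction energy at M06-2X/def2-TZVP amounts to -77.0 kcal/mol, the bromo member's to -79.2 kcal/mol; the bromo member's reaction energy is the lower of the two, by 2.2 kcal/mol.

Taken at ωB97M-V/def2-TZVP, the reaction energy is -82.3 kcal/mol in the hydroxymethyl member's case and -85.0 kcal/mol in the bromo member's: a difference of 2.7 kcal/mol, and the bromo member lies lower.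

Subtracting the hydroxymethyl member's reaction energy from the bromo member's gives the energy of a formal exchange: the bromo member's reaction forwards, the hydroxymethyl member's backwards.

As the level changes, the hydroxymethyl member's reaction energy shifts by -5.3 kcal/mol, the bromo member's by -5.8 kcal/mol; the difference between the two changes by 0.5 kcal/mol, from -2.2 kcal/mol to -2.7 kcal/mol.

The count for this class covers 245 pairs built from 172 reactions: this change of level shifts a reaction energy by 4.9 kcal/mol and the difference within a pair by 0.2 kcal/mol, median sizes; in eight pairs out of ten the difference changes by at most 0.6 kcal/mol; of 154 pairs with a lower member at M06-2X/def2-TZVP, that member is still the lower at ωB97M-V/def2-TZVP in 141, the other one in none, and the call is too close in 13; this pair was itself counted for the class.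

For a pair of the class that was not counted, the difference at M06-2X/def2-TZVP is kept as the estimate at ωB97M-V/def2-TZVP, with 0.6 kcal/mol either way covering eight cases out of ten; of the 154 ranked pairs the ranking survives in 141; one reaction energy alone shifts by 4.9 kcal/mol in the median, at least double the 0.2 kcal/mol of a difference; the 0.6 kcal/mol reflects how the differences scatter, not how accurate either level is.

For this pair the rule is off by 0.5 kcal/mol, a miss within the 0.6 kcal/mol that covers eight pairs in ten; and the bromo member keeps the lower reaction energy from M06-2X/def2-TZVP to ωB97M-V/def2-TZVP.

How often such an estimate holds was counted on some computed cases of the class; for further cases it may hold less often.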